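`c1ccc([C:4]2([C:2](=[O:8])[N-:7][Cl:3])CC2)cc1`

C4-N7 has to form, and C4-C2 and N7-Cl3 have to break, in the step `c1ccc([C:4]2([C:2](=[O:8])[N-:7][Cl:3])CC2)cc1>>c1ccc([C:4]2([N:7]=[C:2]=[O:8])CC2)cc1.[Cl-:3]`. As drawn, from left to right, this step is a Hofmann rearrangement of an N-haloamide anion to an isocyanate and a halide ion. The reactant carries a three-membered carbon ring and a phenyl group. C4 is the ring carbon that bears the phenyl group and the carbonyl carbon C2. C2 holds O8 and N7, and N7 bears Cl3 and the formal negative charge of the anion. In the product C4 is bonded to N7, with its ring and its phenyl group intact, and the chain N7, C2, O8 is drawn with two double bonds, so C2-N7 rises to a double bond. Cl3 leaves as the chloride ion. Three questions are open from the drawing. Does the path pass through an intermediate? Does the departure of Cl3 run ahead of the shift of C4? Where does the negative charge go?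

On the first question, along the path the bonds change in one stage. The path starts from C4-C2 at 1.54 Å at the reactant end of the path and N7-Cl3 at 1.82 Å, and it finishes with C4-N7 at 1.43 Å at the product end of the path. Between these ends, the saddle point has C4-N7 at 2.06 Å and C4-C2 at 1.67 Å and N7-Cl3 at 2.42 Å at the transition state. How far has each bond come? Bond orders are Wiberg bond orders in the IAO basis and charges are IAO charges, at B3LYP-D3(BJ)/ma-def2-SVP (with p functions on hydrogen). On this scale, C4-N7 stands at 26% of its change in bond order at the transition state, C4-C2 stands at 32% of its change in bond order, and N7-Cl3 stands at 64% of its change in bond order. As for the sequence, along the path C4-N7 lags behind N7-Cl3, and along the path C4-C2 lags behind N7-Cl3. On average the three forming and breaking bonds stand at 41% of their change in bond order at the transition state, and this is a central transition state. The two bonds from C2 to its other neighbours appear with a C2-N7 bond order of 1.69 at the transition state and an O8-C2 bond order of 1.57.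

The charge question turns on the atoms at the two ends of the breaking N7-Cl3 bond. The leaving atom Cl3 starts with a charge of -0.15 e on Cl3 at the reactant end of the path and reaches the saddle point with a charge of -0.71 e on Cl3 at the transition state. Its former partner N7 starts with a charge of -0.53 e on N7 at the reactant end of the path and arrives with a charge of -0.33 e on N7 at the transition state.

What remains is the energy profile of the step. Unless something else is named, an energy here is an electronic energy at ωB97M-V/def2-TZVP on geometries from B3LYP-D3(BJ)/ma-def2-SVP (with p functions on hydrogen) in a conductor-like polarizable continuum model of water and a barrier is counted from the minimum at the reactant end of the path; the geometries were optimised in that medium too. The calculation gives a 20.3 kcal/mol barrier above the minimum at the reactant end of the path, in electronic energy at ωB97M-V/def2-TZVP//B3LYP-D3(BJ)/ma-def2-SVP (with p functions on hydrogen) in a conductor-like polarizable continuum model of water. Beyond the saddle point, the isocyanate and the chloride ion complete the step, with a -37.9 kcal/mol reaction energy between the minima at the two ends of the path, in electronic energy at ωB97M-V/def2-TZVP//B3LYP-D3(BJ)/ma-def2-SVP (with p functions on hydrogen) in a conductor-like polarizable continuum model of water.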